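`c1c2ccc(O)c(c2cnc1)[CH2:5][N:8]1[CH2:4][C@@H:7]([C:1](F)(F)F)[CH2:3][CH2:2][CH2:6]1`

Look first at the six-membered ring C6-C2-C3-C7-C4-N8, the part that moves in this molecule: `c1c2ccc(O)c(c2cnc1)[CH2:5][N:8]1[CH2:4][C@@H:7]([C:1](F)(F)F)[CH2:3][CH2:2][CH2:6]1`. The motion is a piperidine ring leaving its chair. Follow that ring round and you pass from N8 through C6, C2, C3, C7 and C4 back to N8. Around it you can read the rest off the drawing: C1 is a trifluoromethyl group on C7, and C5 is a methylene on N8 that links the ring to an isoquinoline carrying a hydroxyl on the neighbouring carbon. Behind both energies and geometries stands OrbMol v2, which is a neural network potential. Where does the path begin? In the chair, C1 on C7 is axial and C5 on N8 is equatorial. The path starts from this chair, which need not be the lower one. And where does the ring go? The two minima are a chair and a twist-boat.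

A forecaster saw only this drawing and the motion. The forecaster judged this to be the less favoured chair, with the trifluoromethyl group axial on C7, flanked by the axial lone pair on N8 and by a single syn-axial hydrogen on C2, a strain milder than in a carbocycle. It took the cost of an unsubstituted six-membered ring reaching its transition state and its twist-boat as the baseline, then trimmed both values, reasoning that the carbon-nitrogen bonds and an easily flattened nitrogen softened the torsions. It also reasoned that leaving the chair released part of the strain around C1, which could swing to a pseudo-equatorial or isoclinal position, and that the transition state enjoyed only part of this relief. The phenolic hydroxyl beside C5 looked likely to donate a hydrogen bond to the lone pair on N8, a bond that stretched during the twist yet survived by rotation about C5, adding a small penalty to both values. Weighing these, the forecaster committed to a barrier just under that of the parent ring and an end point somewhat above the start.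

Now turn to what the calculation gave, and take it in the order the ring meets it. Barriers start from the starting minimum, as gas-phase electronic energy. The ring crosses a saddle point 8.5 kcal/mol above the start. The barrier belongs to a single starting conformer. What about the end of the path? Counted from the start, the final form is 3.5 kcal/mol higher. The twist-boat is held by a barrier of 5.0 kcal/mol for the way back. How does the ring's shape follow the path? In the chair the ring's puckering amplitude is 0.55 Å, at the top of the barrier 0.59 Å, in the twist-boat 0.79 Å. And the nitrogen? The angle sum at N8 goes from about 335° in the chair to 331° at the top of the barrier and to about 335° in the twist-boat. The potential was fitted to ωB97M-V in def2-TZVPD. How did the forecast fare? On the barrier the forecaster offered 9.6 kcal/mol, which is 1.1 kcal/mol too high. For the end minus the start the guess stood at 4.5 kcal/mol, 1.0 kcal/mol too high. This is the first leg of a ring inversion; the way on to the other chair was not computed.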